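`Cl[C:6]#[N+:3][O-:5].CC/[CH:1]=[CH:9]/[N+](=O)[O-]>>CC[C@H:1]1[O:5][N:3]=[C:6](Cl)[C@@H:9]1[N+](=O)[O-]`

`Cl[C:6]#[N+:3][O-:5].CO/[CH:1]=[CH:9]/[N+](=O)[O-]>>CO[C@@H:1]1[O:5][N:3]=[C:6](Cl)[C@H:9]1[N+](=O)[O-]`

One class holds both reactions shown: taken from left to right as drawn, either one is a 1,3-dipolar cycloaddition of a nitrile oxide to an alkene.

Both reactions have the same partner on the left-hand side, `Cl[C:6]#[N+:3][O-:5]`: a chain of C6, N3 and O5 with chlorine on C6, a triple bond between C6 and N3, and formal charges on N3 and O5. The second partner on the left-hand side is `CC/[CH:1]=[CH:9]/[N+](=O)[O-]` in the ethyl member and `CO/[CH:1]=[CH:9]/[N+](=O)[O-]` in the methoxy member, each with a double bond between C9 and C1 and a nitro group on C9. The right-hand side of each reaction is a single molecule, `CC[C@H:1]1[O:5][N:3]=[C:6](Cl)[C@@H:9]1[N+](=O)[O-]` for the ethyl member and `CO[C@@H:1]1[O:5][N:3]=[C:6](Cl)[C@H:9]1[N+](=O)[O-]` for the methoxy member, built on a five-membered ring of C1, O5, N3, C6 and C9. In both reactions, two bonds form: C6-C9 and O5-C1. C9-C1 drops to a single bond, C6-N3 is a double bond on the right-hand side, and the formal charges on N3 and O5 are gone. The one group changed is the substituent on C1: ethyl, attached through its methylene carbon, in the ethyl member, and methoxy, attached through its oxygen, in the methoxy member. On the left-hand side this group sits on C1 as an alkene carbon; on the right-hand side it sits on C1 as a ring carbon bearing O5. On both sides, it stands directly on an atom whose bonds change.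

The reaction energies compared are electronic ones, for the gas phase; right-hand side less left-hand side, taken between the separate, relaxed molecules of the two sides: that is either member's reaction energy; the same structures, those optimised at B3LYP-D3(BJ)/def2-SVP, are used at both levels; a difference of 1.0 kcal/mol or less is too close to call; above that, the lower reaction energy is the more negative or less positive one.

The ethyl member has a reaction energy of -43.5 kcal/mol at B3LYP/def2-SVP, the methoxy member one of -42.5 kcal/mol; the two differ by 1.0 kcal/mol: too close to call.

At B3LYP-D3(BJ)/def2-SVP, -50.3 kcal/mol is computed as the reaction energy of the ethyl member, -48.3 kcal/mol as that of the methoxy member: the ethyl member is lower in reaction energy by 2.0 kcal/mol.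

Subtracting the ethyl member's reaction energy from the methoxy member's gives the energy of a formal exchange: the methoxy member's reaction forwards, the ethyl member's backwards.

On going from B3LYP/def2-SVP to B3LYP-D3(BJ)/def2-SVP the reaction energy of the ethyl member shifts by -6.8 kcal/mol, the one of the methoxy member by -5.8 kcal/mol; with its sign, the difference is +1.0 kcal/mol before and +2.0 kcal/mol after the change, 1.0 kcal/mol apart.

For this class the count runs over 865 pairs, which draw on 961 reactions: one reaction energy shifts by 7.4 kcal/mol and a pair's difference by 0.6 kcal/mol (median sizes); in eight pairs out of ten the difference changes by 1.3 kcal/mol at most; 597 pairs can be ranked at B3LYP/def2-SVP, and at B3LYP-D3(BJ)/def2-SVP the ranking is unchanged in 528, reversed in 8 and lost, as too close, in 61; this pair is one of the pairs counted for the class.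

Given a further pair from this class, the difference at B3LYP/def2-SVP is kept as the estimate at B3LYP-D3(BJ)/def2-SVP, with 1.3 kcal/mol either way covering eight cases out of ten; in 528 of the 597 ranked pairs the lower member stays the same; one reaction energy alone shifts by 7.4 kcal/mol in the median, at least double the 0.6 kcal/mol of a difference; the counts compare one setting with the other and give no verdict on either level.

Carried over unchanged, this pair's difference would be off by 1.0 kcal/mol, within the 1.3 kcal/mol allowed; no ranking can be given at B3LYP/def2-SVP; at B3LYP-D3(BJ)/def2-SVP the ethyl member is the lower.

How often such an estimate holds was counted on some computed cases of the class; for further cases it may hold less often.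

On the same geometries the more reliable ωB97M-V/def2-TZVP gives reaction energies of -57.1 kcal/mol for the ethyl member and -56.6 kcal/mol for the methoxy member. By those values the two reaction energies are too close to rank.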